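Which bonds have to be made and broken in `C/[N+:9]([CH2-:6])=[CH:7]\C#N.C[C:5]#[C:1]CO>>C[N:9]1[CH2:6][C:5](C)=[C:1](CO)[C@@H:7]1C#N`? Two new bonds form, C7-C1 and C6-C5, and none breaks outright. What happens to the bonds already there? C1-C5 is drawn as a triple bond in the alkyne `CC#CCO` and as a double bond in the product `C[C:5]1=[C:1](CO)[C@H:7](C#N)[N:9](C)[CH2:6]1`. C6-N9 is drawn as a single bond on both sides.

Now look at the other partner, the azomethine ylide `[CH2-:6]/[N+:9](C)=[CH:7]/C#N`. You have three atoms in a row there: C6, a methylene end with a formal negative charge; N9, with a formal positive charge and a methyl group; and C7, which carries one hydrogen and the cyano group. N9 carries a double bond in the ylide and three single bonds in the product, with its formal charge gone.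

And the alkyne? C5 carries a methyl group and C1 carries a hydroxymethyl group. Which end meets which? Read the labels: the methylene end C6 bonds to C5, the carbon with the methyl group, and C7 bonds to C1, the carbon with the hydroxymethyl group.

What do you get? Go round the product from N9 to C6, C5, C1, C7 and back to N9: that makes five atoms, so you have a five-membered ring with one carbon-carbon double bond in it. The methyl group and the hydroxymethyl group stand on the two carbons of that double bond, and C1 is the neighbour of C7. C7 is now a stereocentre, with hydrogen, the cyano group, N9 and C1 on it.

How high is the pass between the two partners and that ring? No structure was relaxed in a solvent: each number there rests on single points at the gas-phase geometries and is set against the gas phase; energies are electronic, at B3LYP-D3(BJ)/def2-SVP, the barrier counted from the complex of the two partners; 0.5 kcal/mol or less counts as about the same. The calculation finds a barrier of 7.1 kcal/mol in the gas phase for this step. The conductor-like model raises the barrier by 1.7 kcal/mol in acetonitrile and raises it by 0.9 kcal/mol in toluene. SMD raises the barrier by 2.0 kcal/mol in acetonitrile and raises it by 1.0 kcal/mol in toluene. For each solvent the two continuum models, the conductor-like one and SMD, give barriers within 0.5 kcal/mol of each other. By charge is meant the IAO charge. The labelled atoms are the two alkyne carbons C1 and C5 and the three ylide atoms C6, N9 and C7; at them C7-C1 and C6-C5 form, and C1-C5 goes from the triple bond as drawn to a double bond. Signs aside, the labelled atoms bear 0.11 e less charge at the transition state than at the reactant end of the path. Of every 100 steps computed alike whose labelled atoms bear over 0.10 e less charge, signs aside, at the transition state, acetonitrile in the conductor-like model lowers the barrier in 31, leaves it about the same in 37 and raises it in 32: this step is one of the 32 with the higher barrier; in SMD acetonitrile raises this step's barrier.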